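What is actually drawn, before anything changes? The first side holds two molecules, `[H]/N=C(\C)NC=C` and `[H][H]`. With labels they read `[H]/[N:3]=[C:4](\C)[NH:8][CH:1]=C` and `[H][H]`. In the organic molecule the carbon C4 carries a methyl group and two nitrogens. N3 is drawn with a double bond to C4 and bears one hydrogen. N8 is drawn with a single bond to C4, bears one hydrogen, and holds a vinyl group by its carbon C1. The partner is dihydrogen, its two atoms named Ha and Hb.

An atom keeps its label through the whole chain. Among like atoms of a molecule, which one carries a label on is our convention, no finding. From the first structure to the last, by the labels: N3-Ha, C4-Hb and N3-C1 are there at the end and were not at the start; Ha-Hb, N8-C1 and C4-N3 were there at the start and are not at the end; C1-Hb forms and breaks again on the way.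

That is a ledger and nothing else. What does each step change, which molecules stand on each side, how high is each barrier, and how far has each bond come at each saddle point? These things have to be asked one step at a time.

What changes in the first step? By the drawn structures, in step 1 C1-Hb and N3-Ha form and Ha-Hb and N8-C1 break. That gives `C=C` and `[H]/N=C(\C)N`, with labels `C=[CH2:1]` and `[H]/[N:8]=[C:4](\C)[NH2:3]`. In the products C1 is bonded to Hb and not to N8: the vinyl group has become ethene. N3 bears two hydrogens, Ha among them, and is an amino group. The drawn double bond has changed sides as well: C4-N3 drops to a single bond and C4-N8 rises to a double bond. N8 keeps one hydrogen and is the imine nitrogen of the product. Six atoms take part: C1, Hb, Ha, N3, C4 and N8. At the saddle point the reacting atoms form a ring of six atoms.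

What has to be fixed before any energy is quoted? What kind of energy it is, from where it is counted, and whose it is. A barrier counts from the side before its step, each molecule optimised on its own, and stands, like every energy here, at B3LYP-D3/TZVP in the gas phase; all are electronic energies, without zero-point or thermal corrections. The energies are the RGD1 data set's own, at B3LYP-D3/TZVP; the set tied each saddle point to its reaction by a trained classifier and reports no path followed from any of them at a DFT level; bond orders and charges are ours, at B3LYP-D3(BJ)/def2-SVP on its geometries.

How high is the barrier, then? The calculation finds a barrier of 53.7 kcal/mol for step 1. And where do the products stand? They come with a reaction energy of -11.8 kcal/mol for step 1.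

A barrier is silent on the shape of the saddle point. Which distances does the ring have? The optimised structure has 1.52 Å for C1-Hb and 1.18 Å for N3-Ha and 1.15 Å for Ha-Hb and 1.47 Å for N8-C1 at the saddle point of step 1. Distances alone leave open what a bond is worth, and a measure is needed: by bond order is meant the Wiberg bond order in the IAO basis, by charge the IAO charge, at B3LYP-D3(BJ)/def2-SVP on the data set's geometries. The two forming bonds are C1-Hb with a bond order of 0.42 at the saddle point of step 1 and N3-Ha with a bond order of 0.55. The two breaking bonds are Ha-Hb with a bond order of 0.29 and N8-C1 with a bond order of 0.95. The two bonds from C4 to nitrogen, whose drawn orders are exchanged between the sides, come out as C4-N3 with a bond order of 1.47 and C4-N8 with a bond order of 1.40.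

Now the second step, on the side just reached. Ethene carries Hb on C1, by the label, and the amino nitrogen N3 sits on C4. What changes here? In step 2 C4-Hb and N3-C1 form and C1-Hb and C4-N3 break. The products are `[H]/N=C/C` and `C=CN`, with labels `[H]/[N:8]=[CH:4]/C` and `C=[CH:1][NH2:3]`. In the products C4 carries Hb where the amino group stood; with its methyl group and its double bond to N8 it is an imine carbon. N3, with both its hydrogens, is bonded to C1: an amino group on a carbon-carbon double bond. The two molecules have exchanged a hydrogen for an amino group. Four atoms take part, C1, Hb, C4 and N3, and at the saddle point the reacting atoms form a ring of four atoms.

How high is this barrier? This step has a barrier of 85.5 kcal/mol for step 2. And in the reverse direction? There the computed value is a reverse barrier of 76.4 kcal/mol for step 2. Between the two sides stands a reaction energy of 9.2 kcal/mol for step 2.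

What does the four-membered ring look like? Its sides are 1.63 Å for C4-Hb and 1.50 Å for N3-C1 and 1.47 Å for C1-Hb and 1.53 Å for C4-N3 at the saddle point of step 2. The forming bonds are C4-Hb with a bond order of 0.30 and N3-C1 with a bond order of 0.89. The breaking bonds are C1-Hb with a bond order of 0.44 and C4-N3 with a bond order of 0.83.

With the last side reached, what does the profile look like when both steps are laid on one scale? This chain is our joining of separate entries of the data set: one entry's product side is the next entry's reactant side, and its energies in the two entries agree within 0.05 kcal/mol. Whether a molecule would take this road is not something that the numbers say. On that one scale stand the saddle point of step 1 lying 53.7 kcal/mol above the starting molecules and the products of step 1 lying 11.8 kcal/mol below the starting molecules. For the middle side: the way on from the products of step 1, 85.5 kcal/mol to get over step 2's saddle point, is higher than the way back, 65.4 kcal/mol to get over step 1's. As to the last side, the end of this chain lies 2.6 kcal/mol below the starting molecules. Among all the points, the saddle point of step 2, 73.7 kcal/mol above the starting molecules, is the highest point of this chain. The bookkeeping behind that height: step 2's barrier, 85.5 kcal/mol, is counted from the products of step 1, which lie 11.8 kcal/mol below the starting molecules: so the saddle point of step 2 lies 73.7 kcal/mol above the starting molecules. And with the two steps set side by side: the largest barrier, 85.5 kcal/mol, is step 2's, and no rise to a later saddle point is larger: judged by electronic energy, step 2 is the slowest step of this chain.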